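What sits on the reacting atoms in `CC[C:7](=O)[N:6](C)/[CH:5]=[N:1]/c1ccccc1Cl`? C7 is the carbonyl carbon of a propanoyl group and is bonded to N6, which also carries a methyl group. C5 bears one hydrogen, is singly bonded to N6 and doubly bonded to N1. N1 carries an ortho-chlorophenyl ring. What must change to reach `CC[C:7](=O)[N:1](c1ccccc1Cl)/[CH:5]=[N:6]/C`? C7-N1 forms and C7-N6 breaks in the same step. N6-C5 rises to a double bond and C5-N1 drops to a single bond. The methyl group stays on N6 and the ring stays on N1. As drawn, from left to right, this step is a 1,3-shift of an acyl group between the two nitrogens of an amidine.

How hard should that move be, judged from the drawing alone? The forecaster pictured N1 swinging its lone pair into C7. It reasoned that C7, N1, C5 and N6 must pass through a small cyclic arrangement that would be costly. It also expected the aryl ring to draw off that lone pair. The ortho chlorine should get in the way of the forming bond.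

And how should the two ends compare? The forecaster reasoned that the reactant would enjoy a strong amide on its alkylated nitrogen. It expected the aryl group on the amide nitrogen of the product to weaken that amide. It also expected the methyl-bearing imine nitrogen of the product to donate better into the amidine system, but that premise is mistaken: in an amidine the singly bonded nitrogen is the π donor and the imine nitrogen is the accepting end. The forecaster judged the loss to outweigh the supposed gain, and it concluded that the step should end uphill.

A height needs a convention first: energies are given in electronic energy at ωB97M-V/def2-TZVP//B3LYP-D3(BJ)/def2-SVP in the gas phase and a barrier is counted from the reactant at its lowest located minimum, unless something else is named. The calculation gives a 39.9 kcal/mol barrier above the reactant at its lowest located minimum, in electronic energy at ωB97M-V/def2-TZVP//B3LYP-D3(BJ)/def2-SVP in the gas phase. As to the height of that saddle point, the blind forecast of 30.0 kcal/mol for the barrier in electronic energy above the reactant at its lowest located minimum at ωB97M-V/def2-TZVP//B3LYP-D3(BJ)/def2-SVP in the gas phase turned out 9.9 kcal/mol too low.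

But is a bare electronic figure the quantity to trust? What becomes of it once the nuclei vibrate? The step then shows a 37.9 kcal/mol barrier above the reactant at its lowest located minimum, in electronic energy with zero-point energy at ωB97M-V/def2-TZVP//B3LYP-D3(BJ)/def2-SVP in the gas phase. The next question concerns heat, and here the computed saddle point stands at a 37.9 kcal/mol barrier above the reactant at its lowest located minimum, in enthalpy at ωB97M-V/def2-TZVP//B3LYP-D3(BJ)/def2-SVP in the gas phase. The free energy of activation is the difference in free energy between the saddle point and the reactant, the quantity that fixes the rate of a step. For that quantity the calculation has a 37.9 kcal/mol barrier above the reactant at its lowest located minimum, in free energy (harmonic, 1 atm) at ωB97M-V/def2-TZVP//B3LYP-D3(BJ)/def2-SVP in the gas phase. Do the low modes deserve suspicion? Their separate treatment yields a 38.0 kcal/mol barrier above the reactant at its lowest located minimum, in free energy (low modes after Grimme, 1 atm) at ωB97M-V/def2-TZVP//B3LYP-D3(BJ)/def2-SVP in the gas phase. What remains to ask about is the standard state, and there the step shows a 38.0 kcal/mol barrier above the reactant at its lowest located minimum, in free energy (low modes after Grimme, 1 M) at ωB97M-V/def2-TZVP//B3LYP-D3(BJ)/def2-SVP in the gas phase.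

Where does the step lead? The path ends with a reaction energy that comes to 3.5 kcal/mol between the minima at the two ends of the path, in electronic energy at ωB97M-V/def2-TZVP//B3LYP-D3(BJ)/def2-SVP in the gas phase. The geometry's own method gives a reaction energy that comes to 4.1 kcal/mol between the minima at the two ends of the path, in electronic energy at B3LYP-D3(BJ)/def2-SVP in the gas phase. The step also has a reaction energy that comes to 3.0 kcal/mol between the reactant and the product, each at its lowest located minimum, in electronic energy at ωB97M-V/def2-TZVP//B3LYP-D3(BJ)/def2-SVP in the gas phase. The blind forecast of 2.0 kcal/mol for the reaction energy in electronic energy between the reactant and the product, each at its lowest located minimum at ωB97M-V/def2-TZVP//B3LYP-D3(BJ)/def2-SVP in the gas phase turned out 1.0 kcal/mol too low, which counts as a hit.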